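A forecaster given only the drawn structures could see which atoms are joined and which bonds change, but it could see no energy and no length from the calculation. The step as drawn is `n1c(N2CCN(CC2)C)c[c:4]([Cl:7])nc1NC.c1cc(cc[c:5]1[O-:1])F>>CNc1n[c:4]([O:1][c:5]2ccc(cc2)F)cc(N2CCN(C)CC2)n1.[Cl-:7]`. In kind, the step is an attack of an anionic nucleophile on an aromatic carbon that bears a halogen. In the substrate, a six-membered ring with two nitrogens carries Cl7 on C4, and it also bears a methylamino group and a methylpiperazine group. In the 4-fluorophenoxide, O1 is bonded to C5 and bears the negative charge. As drawn, C4-O1 forms and C4-Cl7 breaks, and in the product O1 joins C4 to C5.

The forecaster reasoned that the ring nitrogens would activate C4 but that the two amino groups would push electron density back into the ring. The forecaster judged the ring to be a poor electrophile. The forecaster thought that the nucleophile would be only moderate in the gas phase because its charge was partly spread into its own ring. The forecaster assumed that contacts between the two partners would be given up at the transition state, and that this loss would add to the barrier. The forecaster concluded that the barrier would be higher than for activated chloroarenes.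

For the geometry, the forecaster reasoned that a ring accepting charge poorly would force O1 to come close to C4 before chloride could be pushed out. The carbon-oxygen distance at the saddle point was expected to lie inside a van der Waals contact but outside the final bond, and the bond to chlorine should be stretched.

A neural network potential named OrbMol v2 provided both geometries and energies. Barriers count from the two partners' complex, as gas-phase free energy (low modes treated after Grimme, 298 K, 1 atm). The calculation assigns the step a 20.9 kcal/mol barrier. The blind forecast of 22.0 kcal/mol for the barrier was 1.1 kcal/mol too high. The overall energetics of the step come as a -18.8 kcal/mol reaction energy between the minima at either end, the products lying together as one complex. Just one starting arrangement and conformer of the partners was followed.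

The geometry needs one further convention: the charges and the Wiberg bond orders stem from GFN2-xTB. Turning to the oxygen side, the optimised structure has C4-O1 at 1.83 Å at the saddle point. The forecast of 1.85 Å for C4-O1 turned out 0.02 Å too long. For comparison, the same bond stands as C4-O1 at 1.37 Å at the path's product end. Another measure of the bond is a bond order of 0.42 for C4-O1 in the transition state, and beside it stands a bond order of 1.22 for C5-O1.

On the chlorine side there is a bond order of 0.87 for C4-Cl7. The computed distances are C4-Cl7 at 1.75 Å at the path's reactant end and C4-Cl7 at 1.80 Å in the transition state. The guess of 2.15 Å for C4-Cl7 proved 0.35 Å too long. The potential approximates ωB97M-V/def2-TZVPD. A fit to DFT on related steps lowered the energy of the saddle point by three tenths of a kcal/mol.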